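The forecaster could see the two drawn structures, the list of bonds that change, and nothing else: no geometry, no energy, no bond order. The starting material is `C=[CH:7][N:9](N)/[C:4](C)=[N:5]/C` and the product is `C=[CH:7][N:5](C)/[C:4](C)=[N:9]/N`. Read as drawn, the vinyl carbon C7 sits on N9, the nitrogen that also carries the amino group. Across the central carbon C4 lies N5, the nitrogen that carries a methyl group and is drawn with a double bond to C4. In the product the vinyl group has moved over. C7-N5 forms, N9-C7 breaks, N9-C4 rises to a double bond and C4-N5 drops to a single bond. No hydrogen moves and no second molecule takes part. The reacting atoms C7, N9, C4 and N5 close a ring of four atoms at the transition state.

From this the forecaster reasoned that a carbon shifting across a three-atom unit would be intrinsically costly, since the migrating carbon would have to bridge two nitrogens lying close to each other while holding on to both. It thought that the vinyl group could use its own double bond to steady the bridged arrangement, and that the two nitrogens could carry partial charge through their lone pairs. On balance the forecaster expected a barrier that is high but not extreme. The forecaster judged the two sides of the reaction to be close in energy, and it reasoned that the transition state should therefore lie near the middle of the path. The forming and the breaking bond were expected to be stretched to similar lengths, with the breaking bond guessed marginally the shorter.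

Now to the optimised saddle point, starting with the geometry of the bridge. On the side where the vinyl group arrives, the structure has C7-N5 measuring 1.64 Å at the transition state, to be set beside C7-N5 measuring 1.40 Å at the product end of the path. The blind forecast of 2.08 Å for C7-N5 at the transition state is 0.44 Å longer than the calculated value. On the side that the vinyl group leaves, the bond starts with N9-C7 measuring 1.39 Å at the reactant end of the path, and the saddle point has N9-C7 measuring 1.68 Å at the transition state. For this second contact, the forecast of 2.00 Å for N9-C7 is 0.32 Å longer than the calculated value.

Lengths say how the bridge looks; how far each bond has come is a matter of bond orders. A word on terms: by bond order is meant the Wiberg bond order in the IAO basis, by charge the IAO charge, at B3LYP-D3(BJ)/def2-SVP. The calculation gives a C7-N5 bond order of 0.69 at the transition state and an N9-C7 bond order of 0.64. Within the three-atom unit it finds an N9-C4 bond order of 1.34 and a C4-N5 bond order of 1.46. Counted as progress, C7-N5 stands at 62% of its change in bond order, and N9-C7 stands at 43% of its change in bond order. On average the two forming and breaking bonds stand at 52% of their change in bond order. As to where on the path the saddle point lies, the blind forecast that the transition state would be central holds: this is a central transition state.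

What remains is the height of the climb. The convention is this: unless something else is named, an energy here is an electronic energy at ωB97M-V/def2-TZVP on geometries from B3LYP-D3(BJ)/def2-SVP in the gas phase, and a barrier is counted from the minimum at the reactant end of the path. The two ends of the path are separated by a 4.2 kcal/mol reaction energy in electronic energy between the minima at the two ends of the path at ωB97M-V/def2-TZVP//B3LYP-D3(BJ)/def2-SVP in the gas phase. At this level the two sides lie further apart in energy than the forecaster judged. Getting the vinyl group across costs a 53.1 kcal/mol barrier in electronic energy above the minimum at the reactant end of the path at ωB97M-V/def2-TZVP//B3LYP-D3(BJ)/def2-SVP in the gas phase. On this energy, the blind forecast of 42.0 kcal/mol for the barrier in electronic energy above the minimum at the reactant end of the path at ωB97M-V/def2-TZVP//B3LYP-D3(BJ)/def2-SVP in the gas phase lies 11.1 kcal/mol under the calculated value.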